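Faced with `c1cc2c(c(ccc2)[O-])[n+](c1)[O-:5].[Br:9][CH2:1]c1ccc(F)cc1>>c1([CH2:1][O:5][n+]2c3c(ccc2)cccc3[O-])ccc(cc1)F.[Br-:9]`, the forecaster pictured O5 coming in at C1 from the back, with bromide leaving on the opposite side. The step is a substitution of halide by an anion.

The drawing is simple enough to read. C1 is the methylene carbon of the fluorobenzyl bromide and carries Br9, and the ring of that molecule carries fluorine at its para position. The substrate is built on two fused six-membered rings with a positive ring nitrogen. O5 is the negatively charged oxygen on that nitrogen, and a second negatively charged oxygen sits on a ring carbon. That leaves the substrate with one net negative charge. O5-C1 forms and C1-Br9 breaks. In the product O5 is bonded to C1 and to the nitrogen, and Br9 has left as bromide.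

The forecaster expected bromide to be a good leaving group and an anion to be a reactive attacker. It reasoned that O5 was only a moderate nucleophile because the negative charge should lie largely on the other oxygen and spread through the ring. The forecaster also thought that a charge-separated product offered little driving force, so the step should be roughly level or mildly uphill. It concluded that the barrier should be higher than for a simple phenolate, and it guessed a figure for it. The lack of driving force should also give a transition state central to somewhat late. The forecaster expected C1-Br9 to be stretched from its normal value, and it expected O5-C1 to be clearly longer than the final bond.

Now the calculation. The structures and energies were obtained with OrbMol v2, a neural network potential. As for the energies, the measure is gas-phase free energy (low modes after Grimme, at 298 K and 1 atm), from the partners' complex, except where stated. The height of this step comes to a barrier of 16.6 kcal/mol; the blind guess of 16.0 kcal/mol for the barrier came out 0.6 kcal/mol too low. A single starting conformer stands behind the barrier.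

How far have the two bonds changed at the transition state? The charges and the Wiberg bond orders are those of GFN2-xTB. The structure there has an O5-C1 bond order of 0.39 at the transition state and a C1-Br9 bond order of 0.38. The substrate has given up charge at the transition state, and the fluorobenzyl bromide has taken up charge at the saddle point. Around the carbon itself, the atoms O5, C1 and Br9 make an angle O5-C1-Br9 of 164° at the transition state.

Next, the new bond between O5 and C1. Here the calculation sets an O5-C1 distance of 1.47 Å at the path's product end beside O5-C1 measuring 1.93 Å at the transition state. The guess of 1.98 Å for O5-C1 was 0.05 Å too long.

That leaves the bond to bromine. The optimised structures give a C1-Br9 length of 1.99 Å at the start of the path and a C1-Br9 distance of 2.61 Å at the transition state. The forecast of 2.40 Å for C1-Br9 was 0.21 Å too short. The potential was trained to match ωB97M-V/def2-TZVPD.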